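`C/[C:6](C[NH:8][CH:9]=O)=[CH:4]\O`

The bonds change within a ring of four atoms, and in both channels the ring holds the same four: N8, C9, C6 and C4. The reactant is `C/[C:6](C[NH:8][CH:9]=O)=[CH:4]\O`. In it N8 carries the formyl carbon C9, and a methylene group ties N8 to C6. C6 bears a methyl group and is drawn with a double bond to C4, the carbon that holds the hydroxyl group. The formamide bond N8-C9 lies opposite the alkene C6-C4 in the four-membered ring, and its two atoms can be added to the two alkene carbons in two ways.

In channel 2 the reaction is `C/[C:6](C[NH:8][CH:9]=O)=[CH:4]\O>>C[C@:6]1([C@@H:4](O)[CH:9]=O)C[NH:8]1`. N8-C9 breaks, C9-C4 forms and N8-C6 forms. The double bond C6-C4 drops to a single bond. In the product N8, C6 and the methylene carbon make a ring of three atoms, and the formyl group stands on C4 next to the hydroxyl group.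

In channel 1 the reaction is `C/[C:6](C[NH:8][CH:9]=O)=[CH:4]\O>>C[C:6]1([CH:9]=O)C[NH:8][CH:4]1O`. N8-C9 breaks here too, but the partners are exchanged: C6-C9 forms and N8-C4 forms. The double bond C6-C4 again drops to a single bond. The product holds a ring of four atoms, made of N8, C4, C6 and the methylene carbon. The formyl group stands on C6 beside the methyl group, and C4 carries both the hydroxyl group and N8.

The fork is thus one of regiochemistry: which alkene carbon takes the formyl carbon and which takes the nitrogen. Three questions are open. How far has each of the three forming and breaking bonds come at each saddle point? How high does each saddle point lie? How do the two products compare in energy?

A measure for the bonds is needed: by bond order is meant the Wiberg bond order in the IAO basis, at B3LYP-D3(BJ)/def2-SVP on the data set's geometries. For channel 2 the calculation gives three shares: C9-C4 stands at 69% of its change in bond order at the transition state of channel 2, N8-C6 stands at 49% of its change in bond order, and N8-C9 stands at 40% of its change in bond order. Among the two new bonds, at the transition state of channel 2, C9-C4 is further along than N8-C6. Against the breaking bond, at the transition state of channel 2, N8-C9 is less advanced than C9-C4.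

For channel 1 the calculation gives the corresponding shares: C6-C9 stands at 74% of its change in bond order at the transition state of channel 1, N8-C4 stands at 47% of its change in bond order, and N8-C9 stands at 46% of its change in bond order. Among the two new bonds, at the transition state of channel 1, C6-C9 is further along than N8-C4. The two bonds to nitrogen can be set side by side as well: at the transition state of channel 1, N8-C4 and N8-C9 are about equally far along.

What do the two saddle points have in common? By the calculation, the transition state is central in both channels, and the two channels are about the same in the mean share of their change in bond order that the three forming and breaking bonds have made and the synchronicity, all at the transition state. The bond that both channels break offers a direct comparison: the share of its change in bond order that N8-C9 has made at the transition state of channel 1, 46%, is larger than that at the transition state of channel 2, 40%.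

Now the energies, with their convention: unless something else is named, an energy here is an electronic energy at B3LYP-D3/TZVP in the gas phase, and a barrier is counted from the reactant as the data set optimised it on its own. The energies are the RGD1 data set's own, at B3LYP-D3/TZVP; the set assigned each saddle point to its reaction with a trained classifier and reports no path followed from any of them at a DFT level; bond orders and charges are ours, at B3LYP-D3(BJ)/def2-SVP on the data set's geometries. For the two products the calculation finds that the reaction energy in electronic energy at B3LYP-D3/TZVP in the gas phase (between the molecules of the two sides, each as the data set optimised it on its own) on channel 2, 28.7 kcal/mol, is higher than that on channel 1, 24.3 kcal/mol. For the two saddle points it finds that from channel 1 to channel 2 the barrier in electronic energy at B3LYP-D3/TZVP in the gas phase (above the reactant as the data set optimised it on its own) goes down by 7.8 kcal/mol, from 82.3 kcal/mol to 74.5 kcal/mol. On these barriers, channel 2 is favoured over channel 1, of the channels that the data set holds from this reactant.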